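A forecaster seeing `CC(=O)[CH:2]=[N+:9]=[N-:1].CC(C)[C:3]#[CH:5]>>CC(=O)[C@H:2]1[N:9]=[N:1][C:3](C(C)C)=[CH:5]1` would first picture the diazo unit from N1 through N9 to C2 adding across the triple bond between C3 and C5 to close a five-membered ring. As drawn, from left to right, this step is a 1,3-dipolar cycloaddition of a diazo compound to an alkyne. Partner A is `CC(=O)[CH:2]=[N+:9]=[N-:1]`, which bears N1, C2 and N9, and partner B is `[CH:5]#[C:3]C(C)C`, which bears C3 and C5. Two bonds form, C2-C5 and N1-C3. The acetyl group stands on C2, the isopropyl group on C3, and C5 bears a hydrogen.

The forecaster reasoned that no bond would break outright, and it concluded that the step should be strongly exothermic. It expected an early transition state with both forming bonds still long. The forecaster pictured C2 as the softer and more carbon-like end of the diazo unit. It reasoned that C2 would pair with C5 as the unsubstituted and most accessible site, and it expected C2-C5 to be the more advanced bond. The forecaster thought that the approach of N1 to C3 would be impeded by the isopropyl group and by the weaker affinity of the terminal nitrogen. It expected N1-C3 to be clearly longer than C2-C5. The forecaster reasoned that the acetyl group on C2 would withdraw electron density from the diazo unit and lower its nucleophilicity. The forecaster argued that the isopropyl group would do nothing to activate the triple bond as an acceptor. It concluded that the pairing would be mismatched and the barrier raised.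

The optimised saddle point has a C2-C5 distance of 2.21 Å at the transition state. For this bond, the forecast of 2.20 Å for C2-C5 is 0.01 Å shorter than the calculated value and counts as a hit. On the nitrogen side the same structure shows an N1-C3 distance of 2.27 Å. The forecast of 2.55 Å for N1-C3 is 0.28 Å longer than the calculated value. Ring closure ends with a C2-C5 distance of 1.49 Å at the product end of the path and an N1-C3 distance of 1.44 Å.

Bond orders come next. The charges are IAO charges and the bond orders are of Wiberg's kind, in the IAO basis, at B3LYP-D3(BJ)/def2-SVP. The two bonds being made show C2-C5 with a bond order of 0.31 at the transition state and N1-C3 with a bond order of 0.27. Among the bonds already present in the partners stand C2-N9 with a bond order of 1.26, C5-C3 with a bond order of 2.53 and N9-N1 with a bond order of 2.28. C2-C5 has covered 31% of the way to its product bond order, and N1-C3 has covered 25% of the way to its product bond order. The two forming bonds have made 28% of their change in bond order on average. Along the path the bonds change in one stage. On the position along the path, the blind forecast that the transition state would be early holds: the saddle point is early. Charge moves as well: partner A has given up 0.04 e of charge at the transition state, and partner B has taken up 0.04 e of charge at the transition state.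

For the energetics, unless something else is named, an energy here is an electronic energy at ωB97M-V/def2-TZVP on geometries from B3LYP-D3(BJ)/def2-SVP in the gas phase, and a barrier is counted from the complex of the two partners. Over the whole step the calculation finds a -45.8 kcal/mol reaction energy in electronic energy between the minima at the two ends of the path at ωB97M-V/def2-TZVP//B3LYP-D3(BJ)/def2-SVP in the gas phase. Turning to the frontier orbitals, the gap from the HOMO of partner A to the LUMO of partner B at B3LYP-D3(BJ)/def2-SVP, 7.9 eV, is larger than the gap from the HOMO of partner B to the LUMO of partner A at B3LYP-D3(BJ)/def2-SVP, 5.1 eV. Reaching the geometry of the saddle point has a price, and the electronic distortion energy of partner A at B3LYP-D3(BJ)/def2-SVP in the gas phase, 21.1 kcal/mol, is larger than that of partner B, 9.3 kcal/mol. Against this price stands an electronic interaction energy of -16.1 kcal/mol between the two distorted partners at the transition state at B3LYP-D3(BJ)/def2-SVP in the gas phase. The height of the barrier comes last. On the geometries optimised at B3LYP-D3(BJ)/def2-SVP, the saddle point's and those of the minima on both sides, the barrier in electronic energy above the complex of the two partners in the gas phase comes to 20.1 kcal/mol at B3LYP-D3(BJ)/def2-SVP, 18.8 kcal/mol at B3LYP-D3(BJ)/6-31G(d), 23.1 kcal/mol at M06-2X/6-311+G(d,p), 22.8 kcal/mol at ωB97X-D/def2-SVP and 22.5 kcal/mol at ωB97M-V/def2-TZVP. The blind forecast of 18.5 kcal/mol for the barrier in electronic energy above the complex of the two partners at ωB97M-V/def2-TZVP//B3LYP-D3(BJ)/def2-SVP in the gas phase lies 4.0 kcal/mol under the calculated value.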